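`C[C@@H:7](c1ccc([N+](=O)[O-])cc1)[CH2:4][O:6][CH:8]=[O:2]>>C[C:7](c1ccc([N+](=O)[O-])cc1)=[CH2:4].[O:6]=[CH:8][OH:2]`

`C[C@@H:7](c1ccc(F)cc1)[CH2:4][O:6][CH:8]=[O:2]>>C[C:7](c1ccc(F)cc1)=[CH2:4].[O:6]=[CH:8][OH:2]`

As drawn, from left to right, either reaction is an ester pyrolysis (syn elimination of an acid from a carboxylic or carbonic ester).

Both reactions share the same working end: a formate ester of a primary alcohol, with the chain running from the ester oxygen O6 through the methylene carbon C4 to the benzylic carbon C7. C7 carries a methyl group, the hydrogen H7 and an aryl ring, and it is a stereocentre as drawn. The formyl carbon C8 is joined to O6 and doubly bonded to O2. In each reaction H7 travels from C7 to the carbonyl oxygen: H7-O2 forms, H7-C7 breaks, and C4-O6 breaks in the same step. The reacting atoms C7, H7, O2, C8, O6 and C4 form a ring of six atoms at the transition state. C7-C4 rises to a double bond, C8-O2 drops to a single bond, and O6-C8 rises to a double bond.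

The one change is the aryl group on C7: the 4-nitrophenyl member has a nitro group on the ring, the 4-fluorophenyl member a fluorine atom. C7 is itself a reacting atom, one that gives up H7 and takes on the double bond, and the aryl group stands on it. The point of difference lies further off, on the ring carbon opposite the one bonded to C7. In each member the products are two molecules: formic acid, holding O6, C8, O2 and H7, and an alkene with the aryl ring and the methyl group on C7 and a methylene end at C4.

A gap is called only where it is larger than 1.0 kcal/mol; all barriers here come from one level, B3LYP-D3(BJ)/def2-SVP, in the gas phase; no structure is optimised anew for the other kind of energy: geometries and harmonic frequencies are those of B3LYP-D3(BJ)/def2-SVP; the two barriers have the same kind of zero: the reactant at its lowest located minimum; a free energy here means 298.15 K and an ideal gas at 1 atm for every molecule.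

In electronic energy one finds a barrier of 45.9 kcal/mol for the 4-nitrophenyl member and of 49.1 kcal/mol for the 4-fluorophenyl member: the 4-nitrophenyl member has the lower barrier, by 3.2 kcal/mol.

The barriers in free energy are 42.1 kcal/mol for the 4-nitrophenyl member and 44.3 kcal/mol for the 4-fluorophenyl member, a gap of 2.2 kcal/mol with the 4-nitrophenyl member as the lower.

Between electronic energy and free energy the two barriers move by -3.8 kcal/mol (the 4-nitrophenyl member) and -4.8 kcal/mol (the 4-fluorophenyl member); the gap, the 4-fluorophenyl member's barrier less the 4-nitrophenyl member's, goes from +3.2 kcal/mol to +2.2 kcal/mol: a move of 1.0 kcal/mol.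

For the 195 pairs counted in this class, which 216 reactions make up, a barrier's move has a median size of 4.7 kcal/mol, a gap's move one of 0.5 kcal/mol, and eight of ten gaps move by no more than 1.1 kcal/mol; among the 136 pairs with a called gap in electronic energy the order is the same in free energy for 125, the other way round for none and too close to call for 11; this pair is among those counted.

Should a further pair of this class come up, the gap in electronic energy carries over to free energy as it is, within 1.1 kcal/mol in eight cases of ten; a barrier by itself moves by 4.7 kcal/mol in the median, at least twice as far as a gap (0.5 kcal/mol); how true the harmonic treatment is lies outside these numbers.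

This pair's gap moves by 1.0 kcal/mol, within the allowance of 1.1 kcal/mol; the order of the two holds, with the 4-nitrophenyl member the lower in electronic energy as in free energy.

How often such an estimate holds was counted on some computed cases of the class; for further cases it may hold less often.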